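Let us put the step on the board: `COc1c([c:8]c(/C(c2cc(OC)c(c(c2)OC)OC)=C/c2ccc(c(O)c2)OC)cc1)OC[CH:7]=[CH2:6]>>COc1c(cc(cc1OC)/C(=C\c1ccc(c(O)c1)OC)c1[c:8]2[C@@H:7]([CH2:6])COc2c(cc1)OC)OC`. We start with the neighbours. C8 is a ring carbon that carries the unpaired electron. On one side of it stands the ring carbon bearing the allyloxy oxygen. On the other side stands the ring carbon bearing the alkene with its two further aryl rings. In the allyl group, C7 is the internal carbon, joined to the methylene on the oxygen, and C6 is the terminal methylene. The new bond is C7-C8, and C6-C7 becomes single. In the product we find the unpaired electron on C6.

The change drawn is a closure of a five-membered ring by an aryl radical at an allyl group.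

What would we say from the drawing alone? The forecaster reasoned that an aryl radical is very reactive and unstabilized. It thought that a strong carbon-carbon sigma bond in place of a pi bond should make the step strongly exothermic. The transition state should then be early, with a long forming bond. The forecaster expected the ether oxygen to hold the arm close to the radical center. The forecaster judged the main cost to lie in bending the tether into the forming ring and freezing its soft torsions. The neighbour on the other side of C8 should add only a little at such a long separation.

Let us look at the forming bond. The calculation gives C7-C8 of length 2.31 Å in the transition state, with a C7-C8 length of 1.52 Å at the product end. The blind forecast of 2.30 Å for C7-C8 in the transition structure came out 0.01 Å too short. For the alkene bond, we have a C6-C7 separation of 1.32 Å in the path's first minimum, C6-C7 measuring 1.34 Å at the saddle and C6-C7 measuring 1.48 Å at the product end of the path.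

Now we turn to the energies. Gas-phase free energy (low modes after Grimme, at 298 K and 1 atm) is meant, counted from the starting minimum. OrbMol v2 (a neural network potential) provided energies and coordinates.

How high is the step? We find a 2.5 kcal/mol barrier. The blind forecast of 6.0 kcal/mol for the barrier came out 3.5 kcal/mol too high. And the balance of the whole step? Closing the ring comes with a reaction energy of -33.0 kcal/mol, between the path's two minima. A single starting conformer stands behind the barrier. The potential imitates ωB97M-V with def2-TZVPD.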